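Which bonds between the labelled atoms are new on the product side of `C[S@:3](=[O:4])[CH2:5]/[CH:2]=[CH:8]/Cc1ccccc1>>C[S:3][O:4][C@H:8](Cc1ccccc1)[CH:2]=[CH2:5]`, and which are gone?

On the left, S3 carries a methyl group and a double-bonded O4, and its third neighbour is the methylene carbon C5. C5 stands next to the alkene carbon C2, and the other alkene carbon, C8, bears one hydrogen and a benzyl group. As drawn, from left to right, this step is a [2,3]-sigmatropic rearrangement of an allylic sulfoxide or selenoxide (the Mislow-Evans type).

The left-hand molecule is a sulfoxide with its stereocentre at S3 and a trans alkene between C2 and C8. The right-hand molecule is a sulfenate ester, an open chain in which S3 has two neighbours, the methyl carbon and O4. O4 links S3 to C8, which is the stereocentre of this molecule, with hydrogen, the benzyl group, O4 and C2 around it. The chain ends in a vinyl group made of C2 and C5.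

The three-carbon unit C5, C2, C8 is attached to sulfur through C5 on the left and to oxygen through C8 on the right. The new bond is C8-O4, and C5-S3 breaks. C2-C5 rises to a double bond, while C8-C2 and S3-O4 each drop to a single bond.

The comparison is of electronic energies in the gas phase; a reaction energy is the difference between the reactant and the product, each at its lowest located minimum; both levels are run on one set of geometries, from B3LYP-D3(BJ)/def2-SVP. For this step the calculation gives a reaction energy of -8.6 kcal/mol at B3LYP-D3(BJ)/def2-SVP and of 2.6 kcal/mol at B3LYP-D3(BJ)/def2-TZVP, a shift of +11.2 kcal/mol; the reaction energy's sign turns between the two levels. Over 139 counted steps of this class, the shift has a median of +11.6 kcal/mol, eight of ten from +6.5 kcal/mol to +13.0 kcal/mol; among those counted, this step lies inside that span. On a further step of the class, add 11.6 kcal/mol to the value at B3LYP-D3(BJ)/def2-SVP, and the result estimates its reaction energy at B3LYP-D3(BJ)/def2-TZVP, with a margin of 5.1 kcal/mol, that span's farthest reach from its median; it is the shift's spread that the margin measures: how near either level comes to the true value is another matter. This step by the rule: -8.6 kcal/mol plus 11.6 kcal/mol comes to 3.0 kcal/mol; the calculation at B3LYP-D3(BJ)/def2-TZVP has 2.6 kcal/mol, a gap of 0.4 kcal/mol, inside the margin.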